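Look at the groups that sit on the reacting atoms in `N[C:7](=O)[NH:6]N[C:4](N)=[O:2]>>N[C:7](=O)[O:2][C:4]1(N)N[NH:6]1`. C7 and C4 are both carbonyl carbons, and each of them bears an amino group. O2 is the carbonyl oxygen on C4, and N6 is one of the two nitrogens of a nitrogen-nitrogen single bond. Steps of two public data sets, computed anew, with the same pattern of forming, breaking and order-changing bonds between the same elements make up its class.

What is the molecule on the left? You can read it as a hydrazine with a carbamoyl group on each nitrogen. The chain runs from C7 through N6 and the unlabelled nitrogen to C4. N6 bears one hydrogen and is bonded to C7 and to that unlabelled nitrogen, which also bears one hydrogen and is bonded to C4. C7 has a carbonyl oxygen of its own, and that oxygen stays on C7 throughout.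

Which bonds have to change? N6-C7 breaks, and this takes the carbamoyl group off N6. C7-O2 forms, and that group now stands on the oxygen of the other carbonyl. N6-C4 forms as well, and C4-O2 drops to a single bond. What do the reacting atoms look like at the saddle point? N6, C4, O2 and C7 form a ring of four atoms there.

And what is new in the product? It has a three-membered ring made of C4, N6 and the unlabelled nitrogen. C4 now bears both ring nitrogens, its amino group and O2, and O2 links C4 to the carbonyl carbon C7.

Gas phase, electronic energies, barriers from the minimum at the reactant end of the path; the geometries come from B3LYP-D3(BJ)/def2-SVP. From B3LYP/def2-SVP to B3LYP-D3(BJ)/def2-SVP this step's barrier goes from 92.7 kcal/mol to 92.5 kcal/mol: by -0.2 kcal/mol. For that change the class's median is -0.3 kcal/mol over 96 steps computed alike; eight of ten lie between -1.0 kcal/mol and +0.2 kcal/mol; this step lies inside that span. A small median move, -0.3 kcal/mol: what counts on a next step of this class computed alike is the allowance, 0.7 kcal/mol around the barrier at B3LYP/def2-SVP with the median added: it held in eight of ten or more of these steps. On this step itself 92.7 kcal/mol with the median added gives 92.4 kcal/mol, 0.1 kcal/mol from the 92.5 kcal/mol at B3LYP-D3(BJ)/def2-SVP: within that allowance; without the median added the miss is 0.2 kcal/mol; this step is one of the 96 steps counted.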